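A: The step is `N1([C@H](N=C(N=C1N)N)[CH:5](C)C)c1ccc(cc1)C.[O:7][N:1]1C(c2c(cccc2)C1=O)=O>>Cc1ccc(N2[C@@H]([C:5](C)C)N=C(N=C2N)N)cc1.[N:1]1([OH:7])C(c2c(C1=O)cccc2)=O`. In the reactants, H5 sits on C5 of the isopropyl group and O7 sits on N1 of the imide. At first sight the forecaster reasoned that the oxygen-centred radical would remove the tertiary hydrogen H5 from C5. It reasoned that this would leave a tertiary carbon radical and the neutral hydroxy imide.

B: Read left to right, the step is a hydrogen atom transfer to the phthalimide N-oxyl radical. What did the forecaster make of the driving force?

A: The forecaster expected the step to be slightly unfavourable. It reasoned that the new oxygen-hydrogen bond would be fairly weak, because the nitrogen and its adjacent system should stabilise the oxyl radical. The forecaster argued that the tertiary carbon-hydrogen bond would be stronger.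

B: Would C5 get any help from its surroundings?

A: The two methyl groups should give C5 some stabilisation, but the forecaster judged that C5 would have no direct conjugation. The forecaster reasoned that the electron-withdrawing character of the neighbouring ring carbon would slightly disfavour a polar transition state.

B: And how high a barrier did all that suggest?

A: The forecaster expected an intrinsic barrier typical of oxyl abstractions, raised by the unfavourable driving force. It assumed that the lost stretching zero-point energy and the tightening of the partners would roughly cancel.

B: What about the lengths at the saddle point?

A: The forecaster argued that a mildly uphill step should give a somewhat late transition state. It expected H5 to lie closer to O7 than to C5, because an oxygen-hydrogen bond should be inherently shorter.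

B: What did all this rest on?

A: The forecaster was given the structures, the bonds that change, the method and what was asked, but no number.

B: Now the calculation. What stands behind it?

A: The origin of energies and geometries is OrbMol v2, which is a neural network potential. The potential aims to copy ωB97M-V/def2-TZVPD. A small network taught on like steps at the potential's target DFT level adjusted the electronic energies and left the geometries unchanged. Throughout, gas-phase free energy (1 atm, 298 K, Grimme's treatment of low modes) is meant, counted from the partners' complex.

B: How large is the barrier?

A: The step has a 16.9 kcal/mol barrier. The blind guess of 15.0 kcal/mol for the barrier lies 1.9 kcal/mol under the calculated value. The barrier counts from one arrangement and conformer of the partners, and a lower one is not ruled out.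

B: And the energy of the step overall?

A: The calculation adds a reaction energy that comes to 11.2 kcal/mol between the two end minima, the products staying together as one complex.

B: What of N1-O7, beside the oxygen that takes the hydrogen?

A: The optimised structures have an N1-O7 length of 1.25 Å at the start of the path, N1-O7 measuring 1.33 Å at the saddle and N1-O7 measuring 1.36 Å at the path's product end.

B: Now the bond that breaks.

A: The reactant has C5-H5 measuring 1.10 Å at the reactant end of the path, and the saddle point shows C5-H5 measuring 1.31 Å at the transition state. The forecast of 1.32 Å for C5-H5 is 0.01 Å longer than the calculated value.

B: And the bond that forms?

A: The product has an H5-O7 length of 0.98 Å in the path's last minimum, and the saddle point shows H5-O7 at 1.24 Å at the transition state. The guess of 1.20 Å for H5-O7 is 0.04 Å shorter than the calculated value. The thermal terms were taken from the potential without the correction.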